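Read from its structures, the reaction is `[CH3:4][OH:6].CC(C)C[N:8]=[CH2:7]>>[CH2:4]=[O:6].CC(C)C[NH:8][CH3:7]`. As drawn, from left to right, this step is an uncatalysed transfer of two hydrogens from an alcohol to an imine. The alcohol is methanol, `[CH3:4][OH:6]`: C4 carries three hydrogens, one of them named H4, and a single bond to O6, and O6 carries H6 as its only other partner. So the two hydrogens that are transferred sit on neighbouring atoms of one molecule, one on carbon and one on oxygen. The imine, `[CH2:7]=[N:8]CC(C)C`, has a double bond between C7 and N8. C7 is a methylene end: it carries two hydrogens and no other group. N8 carries no hydrogen, and its one substituent is an isobutyl group. That group is attached to N8 through a methylene carbon, and the next carbon along bears two methyl groups. Neither molecule carries a formal charge, and neither contains a ring. All the bonds that change lie among six atoms: C4, O6, H4, H6, C7 and N8. None of the bonds of the isobutyl group changes. In the alcohol, two bonds break: H4-C4 and O6-H6. C4-O6 rises to a double bond, and C7-N8 drops to a single bond. The drawn equation fixes which bonds change; it gives no sequence among them. Formaldehyde, `[CH2:4]=[O:6]`, is what remains of the alcohol, and the other product, `[CH3:7][NH:8]CC(C)C`, is a secondary amine: two bonds form, H4-C7 and H6-N8, so that C7 is a methyl group and N8 bears a hydrogen beside its two carbon substituents. In this class two molecules meet at the saddle point; level, geometries and harmonic frequencies: B3LYP-D3(BJ)/def2-SVP; ideal gases, 298.15 K, 1 atm each; barriers count from the separated molecules. From electronic to Gibbs free energy a barrier adds three changes: zero-point energy, thermal enthalpy, and entropy times minus the temperature. 18.2 kcal/mol in electronic energy, 28.5 kcal/mol in free energy: a correction of +10.3 kcal/mol. The entropy term alone comes to +12.8 kcal/mol: at the saddle point two molecules move as one unit, and free motion has turned into vibration. In the 76 reactions counted for this class the median correction is +10.6 kcal/mol, four in five from +10.0 kcal/mol to +12.3 kcal/mol; here it lies inside that range. What to try on a further reaction of the class: add 10.6 kcal/mol, allow a margin of 1.7 kcal/mol; at least four cases in five stayed inside that. Here: 28.8 kcal/mol by the sum, 28.5 kcal/mol by the calculation: 0.3 kcal/mol apart, inside the margin.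

How often such an estimate holds was counted on some computed cases of the class; for further cases it may hold less often.

B3LYP-D3(BJ)/def2-SVP puts this step's electronic barrier too low: on the same geometries ωB97M-V/def2-TZVP gives 29.4 kcal/mol.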